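The bonds to be made and the bonds that change are read from the labels in `O=C(C(F)(F)F)[C:3]#[N+:8][S-:9].C/[N:7]=[CH:2]/CC(F)(F)F>>C[N:7]1[S:9][N:8]=[C:3](C(=O)C(F)(F)F)[C@@H:2]1CC(F)(F)F`. The step drawn here, read from left to right, is a 1,3-dipolar cycloaddition of a nitrile sulfide to an imine. This way round is one of two ways in which these two partners could add; calculation alone does not settle which way such partners take in an experiment. Two new bonds have to be made: C3-C2, from the carbon end of the nitrile sulfide to the imine carbon, and S9-N7, from its sulfur end to the imine nitrogen. No bond is lost outright between atoms that start out joined; what changes is the order of two bonds. C3-N8, drawn triple in the nitrile sulfide, drops to a double bond in the product, and C2-N7, drawn double in the imine, drops to a single bond. On the left stand two separate molecules. The first, `O=C([C:3]#[N+:8][S-:9])C(F)(F)F`, is a chain of C3, N8 and S9, with a formal plus charge on N8 and a formal minus charge on S9. C3 carries a trifluoroacetyl group through its ketone carbon. The second, `C/[N:7]=[CH:2]/CC(F)(F)F`, is an imine: N7 bears a methyl group, and C2 bears one hydrogen and a trifluoroethyl group, the two carbon groups drawn trans across C2-N7. On the right stands one molecule, `C[N:7]1[S:9][N:8]=[C:3](C(=O)C(F)(F)F)[C@@H:2]1CC(F)(F)F`. Its five-membered ring holds one sulfur, two nitrogens and two carbons. The formal charges on N8 and S9 are gone in the product. C2 is now a stereocentre, drawn as a single configuration. Both reaction energies are differences between the separate, relaxed molecules of the two sides, product side less reactant side; the class is one in which two molecules become one; the level is B3LYP-D3(BJ)/def2-SVP in the gas phase, for geometries and harmonic frequencies too; each species counts as an ideal gas at 1 atm, 298.15 K. In electronic energy the reaction energy is -34.5 kcal/mol, in free energy -16.1 kcal/mol: this step's correction comes to +18.4 kcal/mol. The entropy term alone comes to +15.9 kcal/mol: the product is one molecule where two moved and turned freely, and that motion is now vibration; the remaining +2.5 kcal/mol of the correction comes from zero-point energy and thermal enthalpy. Leaving the class aside and counting all 22,021 computed steps in which two molecules become one, none larger than 28 non-hydrogen atoms, the corrections have their median at +18.1 kcal/mol; +16.1 kcal/mol to +19.7 kcal/mol holds four in five; so a step of no known class is estimated by its electronic reaction energy plus 18.1 kcal/mol, with 2.0 kcal/mol as the margin. The margin is too narrow for some kinds of joining, though, whose correction is only about 15 kcal/mol. Among 69 counted steps of this class the median correction is +17.5 kcal/mol; +15.9 kcal/mol to +18.8 kcal/mol holds four in five; the step told here stands inside that range. The finer rule puts the reaction energy in free energy of a further step of the class at its electronic reaction energy plus 17.5 kcal/mol, margin 1.6 kcal/mol (how far that range reaches from its median); neither margin says how accurate a reaction energy is at this level: each measures the spread of the correction. On this step, by the count of molecules alone, -34.5 kcal/mol plus 18.1 kcal/mol gives -16.4 kcal/mol, 0.3 kcal/mol from the computed -16.1 kcal/mol: inside the count's margin of 2.0 kcal/mol. The class's rule yields -34.5 kcal/mol plus 17.5 kcal/mol, that is -17.0 kcal/mol, and leaves 0.9 kcal/mol to the computed -16.1 kcal/mol: inside the class's margin of 1.6 kcal/mol; here the coarser rule comes nearer. B3LYP-D3(BJ)/def2-SVP puts this step's electronic reaction energy too high: on the same geometries ωB97M-V/def2-TZVP gives -45.2 kcal/mol.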